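In `CCOC(=O)/[CH:5]=[CH:3]/C.C[C:4](=[O:10])[O:9][OH:1]>>CCOC(=O)[C@H:5]1[C@H:3](C)[O:1]1.C[C:4]([OH:10])=[O:9]`, the alkene carbon C5 carries the ethyl ester group, bonded through its carbonyl carbon, and its neighbour C3 carries a methyl group; these two groups stand trans across the C3-C5 double bond, and each of the two carbons also bears one hydrogen.

The step drawn here, read from left to right, is an epoxidation of an alkene by a peracid (the Prilezhaev reaction).

The left side holds two molecules: the unsaturated ester, an ethyl ester of a four-carbon acid, and peracetic acid, in which C4 bears a methyl group, a double bond to O10 and a single bond to O9, while O9 is joined to O1, which carries H1. The right side also holds two molecules: an epoxide, a three-membered ring of two carbons and one oxygen, and acetic acid. Three bonds are new on the product side: C3-O1, C5-O1 and H1-O10. Two are gone: O1-H1 and O1-O9. O1 passes from O9 to the alkene carbons, and H1 passes from O1 to O10. C3-C5 drops to a single bond. In the acid, O9-C4 rises to a double bond and C4-O10 drops to a single bond. Both C3 and C5 are drawn as stereocentres in the epoxide.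

Both levels are run on one set of geometries, from B3LYP-D3(BJ)/def2-SVP; all energies are electronic energies in the gas phase; each reaction energy is taken between the separate, relaxed molecules of the two sides. This step's reaction energy is -50.4 kcal/mol at M06-2X/def2-TZVP and -47.1 kcal/mol at ωB97M-V/def2-TZVP; the shift is +3.3 kcal/mol. In this class, with 503 steps counted, the shift has a median of +3.1 kcal/mol, eight of ten from +2.5 kcal/mol to +3.8 kcal/mol; among those counted, this step lies inside that span. On a further step of the class, add 3.1 kcal/mol to the value at M06-2X/def2-TZVP, and the result estimates its reaction energy at ωB97M-V/def2-TZVP; the margin is 0.7 kcal/mol, that span's farthest reach from its median; what the margin covers is the shift's spread among the counted steps, not the error of either level. Worked on this step, -50.4 kcal/mol plus 3.1 kcal/mol makes -47.3 kcal/mol; the calculation at ωB97M-V/def2-TZVP has -47.1 kcal/mol; the difference, 0.2 kcal/mol, is inside the margin.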